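`COC/[CH:4]=[CH:9]/[CH2:7][SiH:5](C)C>>COC[C@H:4]([CH:9]=[CH2:7])[SiH:5](C)C`

`CC(C)(C)/[CH:4]=[CH:9]/[CH2:7][SiH:5](C)C>>CC(C)(C)[C@H:4]([SiH:5](C)C)[CH:9]=[CH2:7]`

Each of the two reactions drawn here, read from left to right, is a 1,3-silyl shift of an allylsilane.

The methoxymethyl member and the tert-butyl member share the same core: a three-carbon allyl chain, C7-C9-C4, with a dimethylsilyl group on the methylene end, C7. The silicon, Si5, carries one hydrogen and two methyl groups in both molecules, and neither the hydrogen nor the methyl groups take part in the drawn change. In each starting material, C9 and C4 are the two carbons of the double bond, and each of them carries one hydrogen. The bond changes are the same in both reactions. The Si5-C4 bond forms and the Si5-C7 bond breaks. C9-C4 drops to a single bond, and C7-C9 rises to a double bond. The one group that differs stands directly on C4, an atom of the new bond to silicon. The methoxymethyl member has a methoxymethyl group there, with its oxygen one carbon away from C4. The tert-butyl member has a tert-butyl group there, joined to C4 through a quaternary carbon. Each product has a terminal vinyl group, C9 and C7, on C4, which also holds Si5, one hydrogen and the group that differs. C4 is a stereocentre in both drawn products.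

The two barriers have the same kind of zero: the reactant at its lowest located minimum; the numbers compared are barriers at B3LYP-D3(BJ)/def2-SVP in the gas phase; both kinds of energy are computed on one set of geometries, optimised at B3LYP-D3(BJ)/def2-SVP, with the harmonic frequencies from there; which barrier is the lower is said only for gaps over 1.0 kcal/mol; 298.15 K and 1 atm, ideal gas, are the conditions of the free energies.

In electronic energy, the methoxymethyl member has a barrier of 50.7 kcal/mol and the tert-butyl member one of 52.1 kcal/mol; the methoxymethyl member's is the lower by 1.4 kcal/mol.

In free energy one finds a barrier of 51.1 kcal/mol for the methoxymethyl member and of 52.7 kcal/mol for the tert-butyl member; the gap is 1.6 kcal/mol, and the lower barrier is the methoxymethyl member's.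

The change from electronic energy to free energy moves the methoxymethyl member's barrier by +0.4 kcal/mol and the tert-butyl member's by +0.6 kcal/mol; the gap, the tert-butyl member's barrier less the methoxymethyl member's, goes from +1.4 kcal/mol to +1.6 kcal/mol: a move of 0.2 kcal/mol.

Over 245 counted pairs, made of 186 reactions of this class, the median size of a barrier's move is 0.4 kcal/mol, that of a gap's move 0.3 kcal/mol; 0.6 kcal/mol or less is the move of eight gaps in ten; counted over the 158 pairs whose gap is called in electronic energy: the same order in free energy in 145, the other order in none, too close to call in 13; this pair is one of those counted.

With a further pair of the class in view, the gap in free energy is estimated as the gap in electronic energy, plus or minus 0.6 kcal/mol in eight cases of ten; a single barrier moves further, though by less than twice as much: 0.4 kcal/mol in the median against 0.3 kcal/mol; these numbers are on the change of the kind of energy alone, not on how true the harmonic treatment is.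

For this pair the gap's move is 0.2 kcal/mol: within the 0.6 kcal/mol that covers eight cases of ten; the methoxymethyl member has the lower barrier in electronic energy and in free energy alike: the order holds.

How often such an estimate holds was counted on some computed cases of the class; for further cases it may hold less often.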